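The forecaster pictured a ring of six atoms and an alkyne meeting across two ring carbons. Drawn out, the step is `COC(=O)[c:1]1[n:5][n:10][cH:3][n:4][n:11]1.c1ccc([C:2]#[CH:7])nc1>>COC(=O)[C@:1]12[N:5]=[N:10][C@H:3]([N:4]=[N:11]1)[CH:7]=[C:2]2c1ccccn1`. As drawn, from left to right, this step is a Diels-Alder reaction of an azine with an alkyne. Partner A is `COC(=O)[c:1]1[n:5][n:10][cH:3][n:4][n:11]1`, which bears C1, C3, N4, N5, N10 and N11, and partner B is `[CH:7]#[C:2]c1ccccn1`, which bears C2 and C7. The ester group stands on C1 and the pyridine ring on C2, while C3 and C7 each carry a hydrogen. Two bonds form, C1-C2 and C3-C7. The triple bond C2-C7 of partner B is a double bond in the product, and N5-N10 and N11-N4 each rise to a double bond. In the product C1 and C3 are joined through three bridges of two atoms each.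

The forecaster reasoned that the ester group on C1 would pull electron density out of the ring and would lower the barrier. It thought the pyridine ring on C2 would weaken the alkyne as a donor, so the electronic match should be moderate. It also reasoned that the alkyne would have to bend toward the ring. The forecaster inferred a barrier height from these points alone. For the two contacts, C7 should carry the larger share of the donor orbital of the alkyne, and C3 should be open to attack with no substituent on it. The forecaster concluded that C3-C7 should be the shorter contact. It expected C1-C2 to stay longer because that contact would join the ester-bearing C1 to the pyridyl-bearing C2. The forecaster judged that both contacts should remain beyond the length of a single bond. It concluded that the transition state should be central on the path.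

The height of the climb is the next question. Here the level is ωB97M-V/def2-TZVP//B3LYP-D3(BJ)/def2-SVP in the gas phase, energies are told in electronic energy and a barrier is measured from the complex of the two partners, save where something else is named. On the geometries optimised at B3LYP-D3(BJ)/def2-SVP, the saddle point's and those of the minima on both sides, the barrier in electronic energy above the complex of the two partners in the gas phase comes to 17.7 kcal/mol at B3LYP-D3(BJ)/def2-SVP, 16.0 kcal/mol at B3LYP-D3(BJ)/6-31G(d), 18.8 kcal/mol at B3LYP-D3(BJ)/def2-TZVP, 22.4 kcal/mol at ωB97X-D/6-311+G(d,p) and 21.7 kcal/mol at ωB97M-V/def2-TZVP. The blind forecast of 23.0 kcal/mol for the barrier in electronic energy above the complex of the two partners at ωB97M-V/def2-TZVP//B3LYP-D3(BJ)/def2-SVP in the gas phase came out 1.3 kcal/mol too high, which counts as a hit. The whole step comes to a reaction energy of -36.1 kcal/mol in electronic energy between the minima at the two ends of the path at ωB97M-V/def2-TZVP//B3LYP-D3(BJ)/def2-SVP in the gas phase.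

The frontier orbitals of the two partners come next. Partner A offers the LUMO of partner A at -3.3 eV at B3LYP-D3(BJ)/def2-SVP, and partner B offers the HOMO of partner B at -6.9 eV at B3LYP-D3(BJ)/def2-SVP. Across the two pairings, the gap from the HOMO of partner A to the LUMO of partner B at B3LYP-D3(BJ)/def2-SVP, 5.4 eV, is larger than the gap from the HOMO of partner B to the LUMO of partner A at B3LYP-D3(BJ)/def2-SVP, 3.5 eV.

The geometry of the saddle point gives the two contacts. The optimised structure has a C1-C2 distance of 2.51 Å at the transition state. The forecast of 2.33 Å for C1-C2 came out 0.18 Å too short. The other new bond stands at a C3-C7 distance of 1.99 Å. The forecast of 2.17 Å for C3-C7 came out 0.18 Å too long. The product end of the path has a C1-C2 distance of 1.50 Å at the product end of the path and a C3-C7 distance of 1.48 Å.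

Bonding at the saddle point comes from the electronic structure. Charges are IAO charges and bond orders are Wiberg bond orders in the IAO basis, at B3LYP-D3(BJ)/def2-SVP. The two new bonds show C3-C7 with a bond order of 0.42 at the transition state and C1-C2 with a bond order of 0.18. The former triple bond stands as C2-C7 with a bond order of 2.43. Between the nitrogens of the ring the calculation has N11-N4 with a bond order of 1.59 and N5-N10 with a bond order of 1.59. The path has a single stage. As for the sequence, along the path C3-C7 changes before C1-C2. C3-C7 has made 40% of its change in bond order at the transition state, and C1-C2 has made 18% of its change in bond order. The two forming bonds have made 29% of their change in bond order on average. On the place of the saddle point along the path, the blind forecast that the transition state would be central does not hold: this is an early transition state.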